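This discussion stays with one step and with what the calculation shows for it. At the reactant end of the path every bond stands as drawn, and the reaction to follow is `COC(=O)[C:4]#[N+:1][O-:7].COC(=O)[C:8]#[C:3]C(F)(F)F>>COC(=O)[c:4]1[n:1][o:7][c:3](C(F)(F)F)[c:8]1C(=O)OC`. The step drawn here, read from left to right, is a 1,3-dipolar cycloaddition of a nitrile oxide to an alkyne.

The structures set out what has to happen. In `COC(=O)[C:4]#[N+:1][O-:7]` the carbon C4 carries an ester group and is triply bonded to N1, which bears the formal positive charge and is joined to O7, the atom with the formal negative charge. In `COC(=O)[C:8]#[C:3]C(F)(F)F` the triple bond C8-C3 has an ester group on C8 and the trifluoromethyl group on C3. Two bonds must form, C4-C8 and O7-C3, and a ring of five atoms closes: C4, N1, O7, C3 and C8. The drawing joins O7 to the carbon that bears the trifluoromethyl group, and C4 to the carbon that bears the ester group. In `COC(=O)[c:4]1[n:1][o:7][c:3](C(F)(F)F)[c:8]1C(=O)OC` the ring carries an ester group on C4, a second ester group on C8 and the trifluoromethyl group on C3; N1 and O7 stand side by side in it, with C4 next to N1 and C3 next to O7.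

Two conventions apply to all that comes next. The level is B3LYP-D3(BJ)/def2-SVP in the gas phase, the energies are given in electronic energy and a barrier is counted from the complex of the two partners, unless something else is named. By bond order is meant the Wiberg bond order in the IAO basis, by charge the IAO charge. The path has a single stage.

The atoms to look at along the path are C4 and C8, and O7 and C3, the pairs that the two new bonds will join. 25% of the way along the stretch of the path in which the bonds change, the electronic energy at B3LYP-D3(BJ)/def2-SVP in the gas phase lies 15.5 kcal/mol above the complex of the two partners; C4-C8 measures 2.28 Å (bond order 0.23), O7-C3 measures 2.30 Å (0.19).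

Where on the path does the transition state lie? The transition state comes at 26% of the stretch of the path in which the bonds change. Judged by how far the bond changes have come at the transition state, 19% on average (under 40% early, over 60% late), the transition state is early; the per cent of the stretch says where it lies on the way, which is another measure.

How high is that saddle point? The calculation gives a barrier of 15.4 kcal/mol at B3LYP-D3(BJ)/def2-SVP in the gas phase, in electronic energy, above the complex of the two partners. Beside it stands a barrier of 16.2 kcal/mol at ωB97M-V/def2-TZVP//B3LYP-D3(BJ)/def2-SVP in the gas phase, in electronic energy, above the complex of the two partners.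

How far have C4-C8 and O7-C3 each come at a point beyond the transition state? 52% of the way along the stretch of the path in which the bonds change, the electronic energy at B3LYP-D3(BJ)/def2-SVP in the gas phase lies 5.2 kcal/mol above the complex of the two partners; C4-C8 measures 1.92 Å (bond order 0.65), O7-C3 measures 2.04 Å (0.48).

At 52% of that stretch the path is not yet at its end: the energy there lies 79.4 kcal/mol above the minimum at the product end of the path. In the calculation the step has a -74.2 kcal/mol reaction energy at B3LYP-D3(BJ)/def2-SVP in the gas phase, in electronic energy, between the minima at the two ends of the path.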